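`C=C(N)[N:3](C)[CH3:1]`

The bond N3-H1 has to form and the bond C1-H1 has to break in `C=C(N)[N:3](C)[CH3:1]>>C=C(N)[N@H+:3](C)[CH2-:1]`. The bonds that change in this step: a hydrogen-nitrogen bond forms and a carbon-hydrogen bond breaks; the members of its class, steps that start from one molecule, drawn from two public data sets and recomputed here, share this pattern. Of a structure only the changing bonds, and which of them have an atom in common, decide on membership; 9 non-hydrogen atoms is the largest member's size. The reactant is one neutral, open-chain molecule of six non-hydrogen atoms, with no ring and no formal charge. Its backbone is a carbon-carbon double bond with a methylene end. The other alkene carbon bears two nitrogen substituents: a primary amino group and the tertiary amine nitrogen N3. Besides that alkene carbon, N3 has two methyl carbons as neighbours, and C1 is one of them. C1 bears three hydrogens, of which H1 is one. The atom that the two changing bonds have in common is H1, and its two partners, C1 and N3, are directly bonded neighbours. In the product, the new N3-H1 bond places H1 on the nitrogen. N3 now bears four different substituents and a formal positive charge, and the drawing gives it a defined configuration. C1 now bears two hydrogens and a formal negative charge. The two opposite charges stand on neighbouring atoms, and the net charge of the molecule is zero. The two barriers told here count from the minimum at the reactant end of the path; in this class one molecule passes through the saddle point; all at B3LYP-D3(BJ)/def2-SVP in the gas phase, the geometries and harmonic frequencies too. A barrier with zero-point energy is the electronic barrier plus the change in the energy that vibrations retain at absolute zero. For this step the calculation gives 86.1 kcal/mol in electronic energy and 82.5 kcal/mol with zero-point energy: its correction is -3.6 kcal/mol. 197 steps of the class are counted: their median correction is -3.7 kcal/mol, and four of five run from -4.3 kcal/mol to -3.2 kcal/mol; this step's correction lies inside that range. The rule to carry over: electronic barrier less 3.7 kcal/mol gives the barrier with zero-point energy, within 0.6 kcal/mol for at least four in five counted steps. Here: 82.4 kcal/mol with the median correction, 82.5 kcal/mol by the calculation: 0.1 kcal/mol apart, inside the margin.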